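`C/[C:4]([C:2](=O)O)=[C:7](\N)[OH:3]`

Notes to self on this fragmentation. Bonds to track: C2-O3 forms, C2-C4 breaks, C7-O3 breaks. The whole step is `C/[C:4]([C:2](=O)O)=[C:7](\N)[OH:3]>>C[C:4]#[C:7]N.O=[C:2](O)[OH:3]`.

Reading the reactant `C/[C:4]([C:2](=O)O)=[C:7](\N)[OH:3]`: C4 carries a methyl group and the carboxyl carbon C2, and it is double-bonded to C7. C7 carries the amino group and the hydroxyl oxygen O3. The hydroxyl group has to leave C7 and end up on C2, while C2 lets go of C4. That leaves C4 and C7 with one substituent each, and the drawn products show a triple bond between them in `C[C:4]#[C:7]N`. The other fragment is `O=[C:2](O)[OH:3]`, where C2 now holds three oxygens. The atoms involved are C2, C4, C7 and O3, and at the saddle point these reacting atoms form a ring of four.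

Questions to carry through. How high is the climb to that saddle point? What does the pair of products cost against the reactant? How does the barrier move when the level changes?

Convention for the energies: what follows is electronic energy at B3LYP-D3(BJ)/def2-SVP in the gas phase wherever nothing else is named, with each barrier counted from the minimum at the reactant end of the path. The saddle point and the minima on both sides were optimised there; the other levels are single points on those geometries.

At the geometry's own level the calculation gives a 93.9 kcal/mol barrier in electronic energy above the minimum at the reactant end of the path at B3LYP-D3(BJ)/def2-SVP in the gas phase. For the two ends of the path it gives a reaction energy of 51.9 kcal/mol in electronic energy between the minima at the two ends of the path at B3LYP-D3(BJ)/def2-SVP in the gas phase.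

Next functional. The calculation gives a 91.8 kcal/mol barrier in electronic energy above the minimum at the reactant end of the path at M06-2X/def2-TZVP//B3LYP-D3(BJ)/def2-SVP in the gas phase. As for the shift, going from B3LYP-D3(BJ)/def2-SVP to M06-2X/def2-TZVP//B3LYP-D3(BJ)/def2-SVP, in electronic energy in the gas phase, lowers the barrier, counted from the minimum at the reactant end of the path, by 2.1 kcal/mol. The products come out with a reaction energy of 44.7 kcal/mol in electronic energy between the minima at the two ends of the path at M06-2X/def2-TZVP//B3LYP-D3(BJ)/def2-SVP in the gas phase.

Third functional. Here the calculation gives an 89.2 kcal/mol barrier in electronic energy above the minimum at the reactant end of the path at ωB97M-V/def2-TZVP//B3LYP-D3(BJ)/def2-SVP in the gas phase. Between the ends of the path it gives a reaction energy of 47.4 kcal/mol in electronic energy between the minima at the two ends of the path at ωB97M-V/def2-TZVP//B3LYP-D3(BJ)/def2-SVP in the gas phase. As for the shift, going from B3LYP-D3(BJ)/def2-SVP to ωB97M-V/def2-TZVP//B3LYP-D3(BJ)/def2-SVP, in electronic energy in the gas phase, lowers the barrier, counted from the minimum at the reactant end of the path, by 4.7 kcal/mol.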